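Take the step `C[C:2](=[O:3])/[CH:1]=[C:5](/C1CCCC1)[CH3:6]>>C/[C:2]([OH:3])=[CH:1]/[C:5](C1CCCC1)=[CH2:6]`: H6-O3 has to be made and H6-C6 has to be broken. Between those two ends the drawn bonds change as well: C6-C5 rises to a double bond, C5-C1 drops to a single bond, C1-C2 rises to a double bond, and C2-O3 drops to a single bond. The step drawn here, read from left to right, is a [1,5] sigmatropic shift of hydrogen from a methyl group, cis to the carbonyl group, to the oxygen of an enone or enal, giving a dienol.

A sceptic asks what a barrier for this step is worth. What has to be known? Where the saddle point was located, to begin with. The saddle point and the minima on both sides were optimised at B3LYP-D3(BJ)/def2-SVP in the gas phase; every other level here is a single point on those geometries. Two questions stay open. How far does the barrier differ from level to level? And how far does the reaction energy differ? Unless the sentence names something else, read every energy as electronic energy at B3LYP-D3(BJ)/def2-SVP in the gas phase and every barrier as measured from the reactant at its lowest located minimum.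

Ask for the differences before the heights. Three of the other levels share one basis set, and they come first. For the first of the three, with B3LYP-D3(BJ)/def2-SVP as the reference, B3LYP/6-31G(d)//B3LYP-D3(BJ)/def2-SVP gives a barrier, counted from the reactant at its lowest located minimum, that is 3.7 kcal/mol higher, in electronic energy in the gas phase. What of the second? With B3LYP-D3(BJ)/def2-SVP as the reference, B3LYP-D3(BJ)/6-31G(d)//B3LYP-D3(BJ)/def2-SVP gives a barrier, counted from the reactant at its lowest located minimum, that is 3.7 kcal/mol higher, in electronic energy in the gas phase. And the third? With B3LYP-D3(BJ)/def2-SVP as the reference, M06-2X/6-31G(d)//B3LYP-D3(BJ)/def2-SVP gives a barrier, counted from the reactant at its lowest located minimum, that is 5.5 kcal/mol higher, in electronic energy in the gas phase.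

Two levels remain, and they keep the basis set of the geometry's own level. Which way does the shift run at the fourth? With B3LYP-D3(BJ)/def2-SVP as the reference, PBE0-D3(BJ)/def2-SVP//B3LYP-D3(BJ)/def2-SVP gives a barrier, counted from the reactant at its lowest located minimum, that is 1.8 kcal/mol lower, in electronic energy in the gas phase. And at the fifth? With B3LYP-D3(BJ)/def2-SVP as the reference, ωB97X-D/def2-SVP//B3LYP-D3(BJ)/def2-SVP gives a barrier, counted from the reactant at its lowest located minimum, that is 2.1 kcal/mol higher, in electronic energy in the gas phase.

A difference needs an anchor, so what are the heights themselves? Opening with the geometry's own level and keeping the same order, the barrier in electronic energy above the reactant at its lowest located minimum in the gas phase, always with the saddle point and the minima on both sides as optimised at B3LYP-D3(BJ)/def2-SVP, comes to 27.7 kcal/mol at B3LYP-D3(BJ)/def2-SVP, 31.4 kcal/mol at B3LYP/6-31G(d), 31.4 kcal/mol at B3LYP-D3(BJ)/6-31G(d), 33.2 kcal/mol at M06-2X/6-31G(d), 25.9 kcal/mol at PBE0-D3(BJ)/def2-SVP and 29.8 kcal/mol at ωB97X-D/def2-SVP.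

The far end of the path needs its own numbers. What separates the reactant from the dienol at each level? The geometry's own level has a reaction energy of 11.5 kcal/mol at B3LYP-D3(BJ)/def2-SVP in the gas phase, in electronic energy, between the reactant and the product, each at its lowest located minimum. Among the three levels that share a basis set, the calculation has a reaction energy of 16.3 kcal/mol at B3LYP/6-31G(d)//B3LYP-D3(BJ)/def2-SVP in the gas phase, in electronic energy, between the reactant and the product, each at its lowest located minimum. Next in that group stands a reaction energy of 16.0 kcal/mol at B3LYP-D3(BJ)/6-31G(d)//B3LYP-D3(BJ)/def2-SVP in the gas phase, in electronic energy, between the reactant and the product, each at its lowest located minimum, and then comes a reaction energy of 14.1 kcal/mol at M06-2X/6-31G(d)//B3LYP-D3(BJ)/def2-SVP in the gas phase, in electronic energy, between the reactant and the product, each at its lowest located minimum. Of the two levels that remain, one gives a reaction energy of 10.7 kcal/mol at PBE0-D3(BJ)/def2-SVP//B3LYP-D3(BJ)/def2-SVP in the gas phase, in electronic energy, between the reactant and the product, each at its lowest located minimum, and the other gives a reaction energy of 12.0 kcal/mol at ωB97X-D/def2-SVP//B3LYP-D3(BJ)/def2-SVP in the gas phase, in electronic energy, between the reactant and the product, each at its lowest located minimum.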